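Student: How does this bromine-bearing nitrile oxide join that ring alkene along the reaction path?

Tutor: Let us begin with the drawing: `Br[C:3]#[N+:8][O-:5].CC(=O)OC[C:6]1=[CH:9]CCC1>>CC(=O)OC[C@:6]12CCC[C@H:9]1[O:5][N:8]=[C:3]2Br`. In the left partner, C3 carries the bromine and is drawn with a triple bond to N8, which bears the formal positive charge. O5 sits on N8 and bears the formal negative charge. The three atoms C3, N8 and O5 thus form a chain with the bromine attached at one end.

The right partner is a ring of five carbons with one double bond. That double bond is C6-C9. C6 has no hydrogen and carries the side chain, a methylene group linked to the oxygen of an acetate ester. C9 carries one hydrogen. Each of C6 and C9 also has a ring methylene next to it.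

The step drawn here, read from left to right, is a 1,3-dipolar cycloaddition of a nitrile oxide to an alkene.

On the right of the arrow, C3-C6 and O5-C9 are new bonds, and C6-C9 drops to a single bond. C3-N8 is drawn double on that side and triple on the left. The bromine stays on C3, and the ester side chain stays on C6, which now has four carbon neighbours. A second five-membered ring stands beside the first, and the two rings share one bond.

Now to the path that joins these structures. Unless the sentence names something else, read every energy as electronic energy at B3LYP-D3(BJ)/def2-SVP in the gas phase and every barrier as measured from the complex of the two partners. Charges are IAO charges and bond orders are Wiberg bond orders in the IAO basis. The path runs in one stage.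

Take the gap between C3 and C6 and the gap between O5 and C9. The point at 1% of the stretch of the path in which the bonds change has an electronic energy at B3LYP-D3(BJ)/def2-SVP in the gas phase of 8.5 kcal/mol above the complex of the two partners, with 2.63 Å for C3-C6 (bond order 0.05), 2.63 Å for O5-C9 (0.05).

Where does the transition state lie? The transition state lies at 27% of the stretch of the path in which the bonds change.

How far have the bond changes come there? Judged by how far the bond changes have come at the transition state, 23% on average (under 40% early, over 60% late), the transition state is early; the per cent of the stretch says where it lies on the way, which is another measure.

And how high is the barrier? The calculation finds a barrier that comes to 12.9 kcal/mol above the complex of the two partners, in electronic energy at B3LYP-D3(BJ)/def2-SVP in the gas phase. Beside it stands a barrier that comes to 16.6 kcal/mol above the complex of the two partners, in electronic energy at ωB97M-V/def2-TZVP//B3LYP-D3(BJ)/def2-SVP in the gas phase.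

Now look at C3-C6 and O5-C9 once more, toward the close of the stretch. The point at 99% of the stretch of the path in which the bonds change has an electronic energy at B3LYP-D3(BJ)/def2-SVP in the gas phase of 36.8 kcal/mol below the complex of the two partners, with 1.57 Å for C3-C6 (bond order 0.94), 1.62 Å for O5-C9 (0.84). From the point at 99% of that stretch the energy has 8.4 kcal/mol yet to fall to the minimum at the product end of the path. The step as drawn has a reaction energy that comes to -45.2 kcal/mol between the minima at the two ends of the path, in electronic energy at B3LYP-D3(BJ)/def2-SVP in the gas phase. This step's reaction energy is better taken from ωB97M-V/def2-TZVP, which on the same geometries gives -54.5 kcal/mol.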